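On seeing `Clc1cccc([C@H:1]([O:3][CH:6]=[CH2:9])[CH:7]=[CH2:5])c1`, the forecaster thought of an allyl vinyl ether that should rearrange through one cyclic transition state. As drawn, C1 carries the oxygen O3, the chlorinated aryl ring and the vinyl group that runs from C7 to C5. O3 is joined through C6 to the terminal carbon C9. On the way to `Clc1cccc(/[CH:1]=[CH:7]\[CH2:5][CH2:9][CH:6]=[O:3])c1` the O3-C1 bond breaks and the C9-C5 bond forms.

How would the aryl ring act on the breaking bond? The forecaster reasoned that an aryl group on C1 would stabilise the character developing there as oxygen departs. It expected the oxygen-carbon bond to be clearly stretched at the saddle point, and it expected the new carbon-carbon bond to be long still. The forecaster thought that the chlorine in the meta position would blunt this effect without reversing it.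

What did that imply for the climb? The forecaster argued that the cis double bond of the product would require a pseudoaxial aryl group in a chair, which should cost energy. It weighed that penalty against the help expected from the aryl group, and from this balance it guessed its barrier. The forecaster judged that the overall progress would be balanced, and its guess for the position of the transition state was central.

What does the optimised saddle point look like? The reacting atoms form a ring of six atoms in a chair, and the structure has a single imaginary frequency of 373i cm-1.

How long is the forming bond there? The geometry shows C9-C5 measuring 2.44 Å at the transition state, against C9-C5 measuring 1.55 Å at the product end of the path. The blind forecast of 2.30 Å for C9-C5 at the transition state is 0.14 Å shorter than the calculated value and counts as a hit.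

How long is the breaking bond? Its journey starts from O3-C1 measuring 1.43 Å at the reactant end of the path, and the saddle point has O3-C1 measuring 1.95 Å at the transition state. On this distance, the forecast of 2.05 Å for O3-C1 is 0.10 Å longer than the calculated value and counts as a hit.

How far have the two bonds come? A convention is needed for that: charges are IAO charges and bond orders are Wiberg bond orders in the IAO basis, at B3LYP-D3(BJ)/def2-SVP. The analysis finds C9-C5 with a bond order of 0.27 at the transition state and O3-C1 with a bond order of 0.41. Expressed as progress, C9-C5 stands at 28% of its change in bond order, while O3-C1 stands at 56% of its change in bond order. For the pair, the two forming and breaking bonds have made 42% of their change in bond order on average. Where the saddle point lies on the path: the blind forecast that the transition state would be central holds: this is a central transition state.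

How do the four other bonds of the ring stand? The same analysis has C6-O3 with a bond order of 1.37 at the transition state and C1-C7 with a bond order of 1.32. Beside them stand C9-C6 with a bond order of 1.55 and C7-C5 with a bond order of 1.59.

What does the rearrangement yield in energy? Here the convention for energies comes in: energies are given in free energy (harmonic, 1 M) at B3LYP-D3(BJ)/def2-TZVP//B3LYP-D3(BJ)/def2-SVP in the gas phase, unless something else is named, and a barrier is counted from the reactant at its lowest located minimum. The two sides of the reaction are separated by a -18.4 kcal/mol reaction energy in free energy (harmonic, 1 M) between the separate, relaxed molecules of the two sides at B3LYP-D3(BJ)/def2-TZVP//B3LYP-D3(BJ)/def2-SVP in the gas phase.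

How high is the climb to the chair? The computed result is a barrier in free energy (harmonic, 1 M) above the reactant at its lowest located minimum at B3LYP-D3(BJ)/def2-TZVP//B3LYP-D3(BJ)/def2-SVP in the gas phase that comes to 24.3 kcal/mol. The blind forecast of 27.5 kcal/mol for the barrier in free energy (harmonic, 1 M) above the reactant at its lowest located minimum at B3LYP-D3(BJ)/def2-TZVP//B3LYP-D3(BJ)/def2-SVP in the gas phase lies 3.2 kcal/mol over the calculated value.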